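Notes to self on this allyl ether. Start with `[CH2:4]=[CH:6][CH2:5][O:1][c:3]1[cH:9][cH:8][cH:2]c(-c2ccc(Br)cc2)c1` and what sits where. O1 sits on ring carbon C3 and carries the allyl chain: C5 is the methylene on oxygen, C6 the middle carbon, C4 the terminal methylene of the double bond. Going round the ring from C3 I meet C9, C8 and C2, each with a hydrogen, then the carbon bearing the bromophenyl group, then an unlabelled ring carbon with a hydrogen, and so back to C3. So C9 is ortho to the ether oxygen and para to the bromophenyl group.

The step as drawn is `Brc1ccc(-c2c[c:3]([O:1][CH2:5][CH:6]=[CH2:4])[cH:9][cH:8][cH:2]2)cc1>>Brc1ccc(C2=C[C:3](=[O:1])[C@H:9]([CH2:4][CH:6]=[CH2:5])[CH:8]=[CH:2]2)cc1`.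

Read along the chain: C4, C6, C5, O1, C3, C9 is a run of six atoms, and its two ends, C4 and C9, are the atoms that meet. C9-C4 forms and O1-C5 breaks, so the allyl chain leaves oxygen and arrives on carbon. This is a Claisen rearrangement. C3-O1 rises to a double bond, which gives the ketone at C3, and C9-C3 drops to a single bond. In the chain, C6-C4 drops to a single bond and C5-C6 rises to a double bond. The chain is therefore attached by its other end: C4, the former terminal methylene, stands on C9, and C5 is the new terminal carbon of the double bond. Round the ring, C9-C8 drops to a single bond and C8-C2 rises to a double bond. The product `[CH2:5]=[CH:6][CH2:4][C@@H:9]1[CH:8]=[CH:2]C(c2ccc(Br)cc2)=C[C:3]1=[O:1]` is a cyclohexadienone: the carbon with the bromophenyl group has a double bond to its unlabelled neighbour, and C9 holds four different groups, namely its hydrogen, C4, C3 and C8. At the saddle point, the six atoms O1, C3, C9, C4, C6 and C5 form a ring in a boat shape, and C9-C8 and C8-C2 lie outside that ring.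

Energies are electronic, at B3LYP-D3(BJ)/def2-SVP; the barrier is counted from the minimum at the reactant end of the path; each number in a solvent rests on single points at the gas-phase geometries and is set against the gas phase; 0.5 kcal/mol or less counts as about the same. The calculation gives the transfer of the allyl chain from O1 to C9 a barrier of 37.5 kcal/mol in the gas phase. For acetonitrile, the conductor-like model lowers the barrier by 2.1 kcal/mol; SMD lowers it by 1.5 kcal/mol. For toluene, the conductor-like model lowers the barrier by 1.1 kcal/mol; SMD lowers it by 0.8 kcal/mol. Acetonitrile leaves the barrier 1.0 kcal/mol below where toluene leaves it, both in the conductor-like model. The charges are IAO charges. The labelled atoms are the ether oxygen O1, the allyl carbons C5, C6 and C4, and the ring carbons C3, C9, C8 and C2; at them C9-C4 forms, O1-C5 breaks, C3-O1 rises to a double bond, C5-C6 rises to a double bond, C9-C3 drops to a single bond, C6-C4 drops to a single bond, C9-C8 drops to a single bond and C8-C2 rises to a double bond. Signs aside, the labelled atoms bear 0.22 e more charge at the transition state than at the reactant end of the path. Take 100 steps computed alike whose labelled atoms bear over 0.10 e more charge, signs aside, at the transition state: acetonitrile in the conductor-like model lowers the barrier in 64 of them, leaves it about the same in 20 and raises it in 16; this step is among the 64 with the lower barrier; in SMD acetonitrile lowers this step's barrier.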